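In `C/[CH:8]=[CH:7]\[CH:1]=[CH2:3].O=[N+]([O-])[CH:6]=[CH2:9]>>C[C@H:8]1[CH:7]=[CH:1][CH2:3][C@H:6]([N+](=O)[O-])[CH2:9]1` a methyl group sits on C8, one end of the open-chain diene, while the other end, C3, is an unsubstituted methylene end. The inner diene carbons C7 and C1 each carry one hydrogen. The partner is a two-carbon alkene: C6 bears the nitro group through its nitrogen atom, and C9 is a methylene end. The diene has its double bonds at C7-C8 and C3-C1, joined through the single bond C1-C7; the alkene has its double bond at C6-C9. The new bond C3-C6 forms between the unsubstituted diene end and the alkene carbon that bears the nitro group, and the new bond C8-C9 forms between the diene end that bears the methyl group and the alkene's methylene end. C3-C1, C7-C8 and C6-C9 each drop to a single bond, and C1-C7 rises to a double bond. At the transition state the reacting atoms form a ring of six atoms, endo with respect to the nitro group. The product has a new ring of six carbon atoms, in which C8 holds the methyl group and C6 the nitro group, each now joined to C9.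

Of this reaction's class 31 reactions are computed by us and summarised on a card (the numbers of one class's reactions, counted together); each is, as drawn, a Diels-Alder reaction; without exception they pair a 1-substituted open-chain diene with a monosubstituted alkene; of each the card counts the path that puts the dienophile's carbonyl, cyano or nitro group on its double bond endo (under the diene, towards its two inner carbons) and places the carbon that bears it 1,3 to the diene's substituted carbon on the new ring. Electronic energies throughout, at ωB97M-V/def2-TZVP//B3LYP-D3(BJ)/def2-SVP in the gas phase; barriers are measured from the separated molecules. With 18.5 kcal/mol as their median, eight of ten of the card's barriers fall between 14.6 kcal/mol and 22.4 kcal/mol. For a member left out, the estimate by the others' median lies 3.6 kcal/mol from its calculated barrier on the mean; it comes within two kcal/mol for 10% of the members. Without this reaction in the count the card's median, its estimate, is 17.6 kcal/mol. Computed, this reaction's barrier comes to 20.4 kcal/mol. Among the card's barriers this one lies inside the span that holds eight of ten. Estimate and calculation lie 2.8 kcal/mol apart, the estimate too low; on the mean the card errs by 3.6 kcal/mol, so this miss is the smaller. The card tells the two forming bonds by their length: in each of its reactions the shorter one and the longer one; at the saddle point, eight of ten of the card's reactions show the shorter forming bond (C8-C9 here) at 2.06 Å to 2.15 Å; estimate 2.11 Å, calculation 2.12 Å; eight of ten of the card's reactions show the longer forming bond (C3-C6 here) at 2.33 Å to 2.52 Å; estimate 2.42 Å, calculation 2.43 Å.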